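I start at the reactant end, with the two molecules as they are drawn: `CC(C)/[CH:6]=[S+:3]/[O-:8].c1coc([CH:2]=[CH2:7])c1>>CC(C)[C@@H:6]1[S:3][O:8][C@H:2](c2ccco2)[CH2:7]1`. The step drawn here, read from left to right, is a 1,3-dipolar cycloaddition of a sulfine (a thiocarbonyl oxide) to an alkene.

I read the sulfine first. It is `CC(C)/[CH:6]=[S+:3]/[O-:8]`. C6 carries one hydrogen and the isopropyl group, and it is double-bonded to S3. S3 bears the formal positive charge. O8 is bonded to S3 and bears the formal negative charge. Now the alkene, `c1coc([CH:2]=[CH2:7])c1`. C2 carries the furan ring. C7 is the methylene end, and the double bond joins C2 and C7.

Next I fix the drawn changes. C6 must join C7, so C6-C7 forms. O8 must join C2, so O8-C2 forms. That makes two new bonds. C6-S3 drops to a single bond. C7-C2 drops to a single bond too. S3-O8 is drawn single on both sides. The drawn product is `CC(C)[C@H:6]1[CH2:7][C@@H:2](c2ccco2)[O:8][S:3]1`. Its new ring has five atoms. Walking round it, I go from C6 to S3, to O8, to C2, to C7, and back to C6. The isopropyl group stays on C6 and the furan ring stays on C2.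

Now I need numbers, and I fix what they mean. Barriers are counted from the complex of the two partners; unless something else is named they are given in electronic energy, in the gas phase, at B3LYP-D3(BJ)/def2-SVP. Also, by bond order is meant the Wiberg bond order in the IAO basis.

I watch C6 with C7, then O8 with C2, in the calculation: 2% into the stretch of the path in which the bonds change, the electronic energy at B3LYP-D3(BJ)/def2-SVP in the gas phase stands at 4.3 kcal/mol above the complex of the two partners; C6-C7 is 2.60 Å long (bond order 0.11), O8-C2 is 2.92 Å long (0.04).

Where does the transition state lie? The transition state lies at 26% of the stretch of the path in which the bonds change. Its reacting atoms form a ring of five atoms, and it is endo.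

How high is it? The calculation finds a barrier in electronic energy above the complex of the two partners at B3LYP-D3(BJ)/def2-SVP in the gas phase that comes to 8.7 kcal/mol. Beside it stands a barrier in electronic energy above the complex of the two partners at ωB97M-V/def2-TZVP//B3LYP-D3(BJ)/def2-SVP in the gas phase that comes to 16.5 kcal/mol.

How far have the two forming bonds come at that saddle point? The two forming bonds have made 28% of their change in bond order at the transition state, on average: by that measure (under 40% early, over 60% late) it is early; where it lies on the way, in per cent of the stretch, is another measure.

Which of C6-C7 and O8-C2 has come further there? C6-C7 is further along than O8-C2 at the transition state.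

Do the two bonds change together or one after the other? Along the path O8-C2 lags behind C6-C7.

Where does each bond reach the middle of its change? C6-C7 reaches half of its change at 29% of the stretch of the path in which the bonds change, and O8-C2 reaches half of its change at 77% of that stretch.

I commit to the overall shape now. The path runs in two stages through a single transition state, with no minimum between them.

I look at C6 with C7 and O8 with C2 again: 100% into the stretch of the path in which the bonds change, the electronic energy at B3LYP-D3(BJ)/def2-SVP in the gas phase stands at 22.0 kcal/mol below the complex of the two partners; C6-C7 is 1.55 Å long (bond order 0.99), O8-C2 is 1.58 Å long (0.83).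

At 100% of that stretch the path is not yet at its end: the energy there lies 10.6 kcal/mol above the minimum at the product end of the path. The step has a -32.6 kcal/mol reaction energy in electronic energy between the minima at the two ends of the path at B3LYP-D3(BJ)/def2-SVP in the gas phase. Oxidised sulfur needs a larger basis than def2-SVP. On the same geometries the more reliable ωB97M-V/def2-TZVP gives this step a reaction energy of -28.5 kcal/mol.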